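A: Start from the drawn structures. The hydrogen member is `[H]/N=[CH:4]/[CH:5](C)[C:7](=[O:3])[NH2:2]`, the methyl member `[H]/N=[CH:4]/[C:5](C)(C)[C:7](=[O:3])[NH2:2]`. In each, C5 bears a methyl group, the imine carbon C4 and the amide carbon C7. The one change sits on C5 itself: a hydrogen in one case, a further methyl group in the other.

B: And C5 is a reacting atom?

A: Yes. C5-C4 breaks, C7-N2 breaks, and N2-C4 forms. The fragments are a ketene and `[H]/N=C/N`. The ketene is `CC=C=O` or `CC(C)=C=O`.

B: What would one expect from the structures alone?

A: The forecaster reasoned that a carbon with two methyl groups would be relieved as it flattens toward the ketene carbon. It reasoned that alkyl groups should stabilise the developing double bond and any positive or radical-like character at that carbon. It thought that the two methyl groups would press the imine arm and the amide arm toward each other. The forecaster expected the opposing effects to count for little. The forecaster expected the methyl member to have the barrier that lies below the other, by a clear margin.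

B: Conventions, then the outcome.

A: For the energies, the level is ωB97M-V/def2-TZVP//B3LYP-D3(BJ)/def2-SVP in the gas phase and the energies are given in electronic energy, unless something else is named; a barrier is counted from the minimum at the reactant end of the path. The blind forecast that the methyl member would have the lower barrier holds: the barrier in electronic energy above the minimum at the reactant end of the path at ωB97M-V/def2-TZVP//B3LYP-D3(BJ)/def2-SVP in the gas phase for the hydrogen member, 77.5 kcal/mol, is higher than that for the methyl member, 75.7 kcal/mol.

B: And the size of the gap?

A: The blind forecast of 3.0 kcal/mol for the gap by which the methyl member would lie below the other, both barriers taken in electronic energy above the minimum at the reactant end of the path at ωB97M-V/def2-TZVP//B3LYP-D3(BJ)/def2-SVP in the gas phase, came out 1.2 kcal/mol too large, which counts as a hit. From one member to the other, the barrier in electronic energy above the minimum at the reactant end of the path at ωB97M-V/def2-TZVP//B3LYP-D3(BJ)/def2-SVP in the gas phase of the methyl member lies 1.8 kcal/mol below that of the hydrogen member.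

B: Now the transition states. Which definitions apply?

A: Throughout, bond orders are Wiberg bond orders in the IAO basis and charges are IAO charges, at B3LYP-D3(BJ)/def2-SVP. The group stands on C5. The bond to ask about next is C5-C4. In the calculation, at the transition state of the hydrogen member, C5-C4 is less advanced than N2-C4, and at the transition state of the hydrogen member, C5-C4 and C7-N2 are about equally far along.

B: The methyl member?

A: There, at the transition state of the methyl member, N2-C4 is further along than C5-C4, and at the transition state of the methyl member, C5-C4 and C7-N2 are about equally far along.

B: Side by side?

A: The computed shares and charges say that the two members are about the same in the share of its change in bond order that N2-C4 has made, the share of its change in bond order that C5-C4 has made, the share of its change in bond order that C7-N2 has made, the charge on C4, the charge on C7 and the charge on N2, all at the transition state. As for position on the path, the transition state is central in both members.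

B: What differs?

A: The varied carbon: the charge on C5 at the transition state of the hydrogen member, -0.26 e, is more negative than that at the transition state of the methyl member, -0.10 e.

B: Where does the step end?

A: At the product side, the reaction energy in electronic energy between the minima at the two ends of the path at ωB97M-V/def2-TZVP//B3LYP-D3(BJ)/def2-SVP in the gas phase for the hydrogen member, 31.7 kcal/mol, and that for the methyl member, 32.4 kcal/mol, are about the same.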